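In `Cc1cc(-c2cc(F)cc(F)c2)c[c:6]([N:3]=[N+:4]=[N-:9])[n:1]1>>Cc1cc(-c2cc(F)cc(F)c2)c[c:6]2[n:3][n:4][n:9][n:1]12`, the bond that has to be made is N1-N9, and no bond is drawn as breaking. As drawn, from left to right, this step is an azide-tetrazole ring closure.

The azide chain runs N3, N4, N9 from C6, the carbon next to the ring nitrogen N1. Its end atom N9 carries the formal minus charge and N4 the formal plus, while N1 carries neither. The product as drawn has a five-membered ring of four nitrogens and one carbon fused to the six-membered ring, with no formal charges. C6-N3 gains double-bond character on the way.

The saddle point and the minima on both sides were optimised at B3LYP-D3(BJ)/def2-SVP, and every other level here is a single point on those geometries. What has to be known is how high the barrier stands at each level. Which way does each level shift it from the value at the level of the geometry, and by how much? Energies are given in electronic energy at B3LYP-D3(BJ)/def2-SVP in the gas phase and a barrier is counted from the reactant at its lowest located minimum, unless something else is named.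

What does a single point at B3LYP/6-31G(d) do to the barrier? Set against B3LYP-D3(BJ)/def2-SVP, B3LYP/6-31G(d)//B3LYP-D3(BJ)/def2-SVP lowers the barrier, counted from the reactant at its lowest located minimum, by 1.9 kcal/mol; both barriers are in electronic energy in the gas phase. And a single point at B3LYP-D3(BJ)/def2-TZVP? Set against B3LYP-D3(BJ)/def2-SVP, B3LYP-D3(BJ)/def2-TZVP//B3LYP-D3(BJ)/def2-SVP moves the barrier, counted from the reactant at its lowest located minimum, by 0.0 kcal/mol: the two values count as about the same; both barriers are in electronic energy in the gas phase. The sceptic next asks for ωB97X-D/6-311+G(d,p). Set against B3LYP-D3(BJ)/def2-SVP, ωB97X-D/6-311+G(d,p)//B3LYP-D3(BJ)/def2-SVP moves the barrier, counted from the reactant at its lowest located minimum, by 0.5 kcal/mol: the two values count as about the same; both barriers are in electronic energy in the gas phase. That leaves ωB97X-D/def2-SVP. Set against B3LYP-D3(BJ)/def2-SVP, ωB97X-D/def2-SVP//B3LYP-D3(BJ)/def2-SVP raises the barrier, counted from the reactant at its lowest located minimum, by 1.4 kcal/mol; both barriers are in electronic energy in the gas phase.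

A shift alone leaves open where the barrier stands. The next thing to know is its height at each level. With the saddle point and the minima on both sides kept as optimised at B3LYP-D3(BJ)/def2-SVP, the barrier in electronic energy above the reactant at its lowest located minimum in the gas phase comes to 19.9 kcal/mol at B3LYP-D3(BJ)/def2-SVP, 18.0 kcal/mol at B3LYP/6-31G(d), 19.9 kcal/mol at B3LYP-D3(BJ)/def2-TZVP, 20.4 kcal/mol at ωB97X-D/6-311+G(d,p) and 21.3 kcal/mol at ωB97X-D/def2-SVP.

What remains to be asked is the energy between the two minima themselves. The calculation gives a -0.3 kcal/mol reaction energy at B3LYP-D3(BJ)/def2-SVP in the gas phase, in electronic energy, between the reactant and the product, each at its lowest located minimum. Beside it stands a -2.5 kcal/mol reaction energy at B3LYP/6-31G(d)//B3LYP-D3(BJ)/def2-SVP in the gas phase, in electronic energy, between the reactant and the product, each at its lowest located minimum. Next comes a 0.2 kcal/mol reaction energy at B3LYP-D3(BJ)/def2-TZVP//B3LYP-D3(BJ)/def2-SVP in the gas phase, in electronic energy, between the reactant and the product, each at its lowest located minimum. Then there is a -4.3 kcal/mol reaction energy at ωB97X-D/6-311+G(d,p)//B3LYP-D3(BJ)/def2-SVP in the gas phase, in electronic energy, between the reactant and the product, each at its lowest located minimum. The remaining single point yields a -4.3 kcal/mol reaction energy at ωB97X-D/def2-SVP//B3LYP-D3(BJ)/def2-SVP in the gas phase, in electronic energy, between the reactant and the product, each at its lowest located minimum.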